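Student: My notes give several numbers for the barrier of one tetrazole step, so which of them is the barrier?

Tutor: Two bonds have to break in `C[n:9]1[n:2][n:3][c:6](-c2ccc(-c3ccccc3)o2)[n:8]1>>C[N-:9][N+:8]#[C:6]c1ccc(-c2ccccc2)o1.[N:2]#[N:3]`, and they are C6-N3 and N9-N2. Look at the left side. The five-membered ring holds N9, N2, N3, C6 and N8; the methyl group stands on N9, and C6 carries a furan ring with a phenyl group on it. Now look at the right side. N2 and N3 form a molecule of their own, joined by a triple bond. What remains is an open chain: the methyl group on N9, which has a negative formal charge, then N8 with a positive formal charge, then a triple bond from N8 to C6, which still carries the furan ring. The step drawn here, read from left to right, is a loss of dinitrogen from a 2,5-disubstituted tetrazole to a nitrile imine.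

Two questions stand open. How high is the saddle point between these two ends? And when the energy is counted in another way, what number does that same saddle point carry?

Let us fix the convention: the level is ωB97M-V/def2-TZVP//B3LYP-D3(BJ)/def2-SVP in the gas phase and the energies are given in electronic energy, unless something else is named; a barrier is counted from the reactant at its lowest located minimum. On that footing, the calculation places the saddle point at a barrier of 51.3 kcal/mol in electronic energy above the reactant at its lowest located minimum at ωB97M-V/def2-TZVP//B3LYP-D3(BJ)/def2-SVP in the gas phase. That is the start of our ladder, and each rung from here on belongs to the same saddle point.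

The first rung is a barrier of 47.5 kcal/mol in electronic energy with zero-point energy above the reactant at its lowest located minimum at ωB97M-V/def2-TZVP//B3LYP-D3(BJ)/def2-SVP in the gas phase. The next rung is a barrier of 48.2 kcal/mol in enthalpy above the reactant at its lowest located minimum at ωB97M-V/def2-TZVP//B3LYP-D3(BJ)/def2-SVP in the gas phase.

Then comes the quantity that enters a rate expression: the difference between the transition state and the reactant, each in its standard state. Its plain form is a barrier of 46.5 kcal/mol in free energy (harmonic, 1 atm) above the reactant at its lowest located minimum at ωB97M-V/def2-TZVP//B3LYP-D3(BJ)/def2-SVP in the gas phase.

Two further choices remain within this kind of energy. The low modes can be handled differently, and the calculation then arrives at a barrier of 46.8 kcal/mol in free energy (low modes after Grimme, 1 atm) above the reactant at its lowest located minimum at ωB97M-V/def2-TZVP//B3LYP-D3(BJ)/def2-SVP in the gas phase. The standard state can be changed as well, and the harmonic treatment then comes to a barrier of 46.5 kcal/mol in free energy (harmonic, 1 M) above the reactant at its lowest located minimum at ωB97M-V/def2-TZVP//B3LYP-D3(BJ)/def2-SVP in the gas phase. With both choices made, the number to quote is a barrier of 46.8 kcal/mol in free energy (low modes after Grimme, 1 M) above the reactant at its lowest located minimum at ωB97M-V/def2-TZVP//B3LYP-D3(BJ)/def2-SVP in the gas phase.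

Each of these is a correct barrier for the step, as long as you name what was counted and from where.

Now, where does the step lead? The step shows a reaction energy in electronic energy between the minima at the two ends of the path at B3LYP-D3(BJ)/def2-SVP in the gas phase that comes to 21.5 kcal/mol. The path has a reaction energy in electronic energy between the minima at the two ends of the path at ωB97M-V/def2-TZVP//B3LYP-D3(BJ)/def2-SVP in the gas phase that comes to 23.7 kcal/mol.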